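Question: which bonds change, and between which atoms, in the step `[OH+]=C([CH:1]=[CH2:8])/[C:5](C(F)(F)F)=[CH:3]/Cl>>OC1=[C:5](C(F)(F)F)[C@H:3](Cl)[CH2:8][CH+:1]1`?

The reactant `[CH2:8]=[CH:1]C(=[OH+])/[C:5](=[CH:3]/Cl)C(F)(F)F` is a cation. Its one oxygen carries a hydrogen and the formal positive charge, and it stands in a double bond to a central carbon that has no label. That central carbon holds two arms. In one arm it is joined to C1, which bears one hydrogen and stands in a double bond to the methylene end C8. In the other arm it is joined to C5, which bears the trifluoromethyl group and stands in a double bond to C3. The end atom C3 bears one hydrogen and the chlorine atom. The step drawn here, read from left to right, is a Nazarov cyclisation.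

The chain C8, C1, central carbon, C5, C3 has five carbons, and its two ends are the atoms that join. The new bond C8-C3 forms. In the same step, C8-C1 drops to a single bond, and C5-C3 drops to a single bond.

The product `OC1=[C:5](C(F)(F)F)[C@H:3](Cl)[CH2:8][CH+:1]1` has a new five-membered ring of carbon atoms, closed by C8-C3. In it, C8 is a ring methylene, and C3 bears the hydrogen and the chlorine atom as a stereocentre drawn with one configuration. The formal positive charge now stands on C1, which keeps its one hydrogen. The oxygen is a hydroxyl group on the central carbon, and that carbon stands in a double bond to C5, which still bears the trifluoromethyl group.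

Both barriers are electronic energies in the gas phase, counted from the reactant at its lowest located minimum, on geometries from B3LYP-D3(BJ)/def2-SVP. Between B3LYP-D3(BJ)/def2-SVP and ωB97M-V/def2-TZVP this step's barrier moves by -1.7 kcal/mol: from 20.9 kcal/mol to 19.2 kcal/mol. Among the 73 steps of its class computed alike the median move is -1.3 kcal/mol; between -3.7 kcal/mol and +0.2 kcal/mol lie eight of ten: this step lies inside that span. What to allow for on a next step of this class computed alike: 2.4 kcal/mol around the barrier at B3LYP-D3(BJ)/def2-SVP with the class's median added, as in eight of ten or more of these steps. On this step itself 20.9 kcal/mol with the median added gives 19.6 kcal/mol, 0.4 kcal/mol from the 19.2 kcal/mol at ωB97M-V/def2-TZVP: within that allowance; taken as it is, the barrier at B3LYP-D3(BJ)/def2-SVP misses that at ωB97M-V/def2-TZVP by 1.7 kcal/mol; this step is one of the 73 steps counted.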